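I start with what is drawn. The reactant is `C[CH:7](N)[NH:8][CH:9](O)[CH:5](C)C`. The products are `C/[C:7](N)=[NH+:8]/[CH-:9]O` and `C[CH2:5]C`. One molecule goes in, two come out.

I walk along the chain. C7 carries a methyl group, an amino group, the hydrogen H7 and the nitrogen N8. N8 is joined to C9. C9 carries a hydroxyl group and C5. C5 is the middle carbon of an isopropyl group.

Now the products. Propane holds C5, and C5 now holds the former H7. So C5-H7 forms. C5 has left C9, so C9-C5 breaks. H7 has left C7, so C7-H7 breaks. In the drawing, C7-N8 rises to a double bond. The nitrogen N8 is drawn with a positive charge and C9 with a negative one. The isopropyl group departs as propane, taking a hydrogen from the carbon on the other side of N8.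

That is the bookkeeping: one bond forms, two bonds break. What does it cost? I fix the convention before I take an energy: unless something else is named, an energy here is an electronic energy at ωB97M-V/def2-TZVP on geometries from B3LYP-D3(BJ)/def2-SVP in the gas phase, and a barrier is counted from the minimum at the reactant end of the path. The climb comes out as a barrier of 86.4 kcal/mol in electronic energy above the minimum at the reactant end of the path at ωB97M-V/def2-TZVP//B3LYP-D3(BJ)/def2-SVP in the gas phase. From end to end, the calculation finds a reaction energy of 54.5 kcal/mol in electronic energy between the minima at the two ends of the path at ωB97M-V/def2-TZVP//B3LYP-D3(BJ)/def2-SVP in the gas phase.

Where does that stand among related reactions? I need to know what counts as related.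

The members of the class share this much: C5-H7 forms, C9-C5 and C7-H7 break, and C7-N8 changes its bond order, from one reactant molecule, in the RGD1 data set, computed anew at B3LYP-D3(BJ)/def2-SVP. Nothing else is shared by rule. The numbers of the class are counted over 43 of the reactions of this class from the RGD1 data set that we have computed anew, each with a path of our own that joins its two ends.

The anchor is a median barrier of the class of 83.9 kcal/mol in electronic energy above the minimum at the reactant end of the path. Toward the upper end of the spread stands a 90th-percentile barrier of the class of 90.5 kcal/mol.

What does the card say for my case when my case is held out? Here the class card's estimate of 83.9 kcal/mol for the barrier in electronic energy above the minimum at the reactant end of the path at ωB97M-V/def2-TZVP//B3LYP-D3(BJ)/def2-SVP in the gas phase, made without this reaction, came out 2.5 kcal/mol too low. How far does such an estimate tend to miss? The count over the card yields a mean absolute error of 5.2 kcal/mol for the card's own estimate of the barrier in electronic energy (the median of the other members), each member left out in turn.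

Now the geometry of the saddle point. I take the breaking carbon-carbon bond and ask how wide its range is. The spread runs between a 10th-percentile C9-C5 length of 2.18 Å at the transition states of the class and a 90th-percentile C9-C5 length of 2.70 Å. For my reaction, the class card's estimate of 2.60 Å for C9-C5 at the transition state, made without this reaction, came out 0.07 Å too short. The optimised saddle point has C9-C5 measuring 2.67 Å at the transition state.

Next the hydrogen leaving C7. The range lies between a 10th-percentile C7-H7 length of 1.31 Å at the transition states of the class and a 90th-percentile C7-H7 length of 1.51 Å. For this bond, the class card's estimate of 1.35 Å for C7-H7 at the transition state, made without this reaction, came out 0.01 Å too short. The saddle point itself has C7-H7 measuring 1.36 Å at the transition state.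

Then the new bond to H7. For it, the class card's estimate of 1.47 Å for C5-H7 at the transition state, made without this reaction, came out 0.01 Å too long. My own structure shows C5-H7 measuring 1.46 Å at the transition state.

Which of the two breaking bonds has come further? To speak of progress I need a scale: the bond orders are of Wiberg's kind, in the IAO basis, at B3LYP-D3(BJ)/def2-SVP. On that scale, at the transition state, C9-C5 is further along than C7-H7. And where on the path does the top sit? As for its position, the saddle point is central.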